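`C[N+:1](C)([O-:4])[CH2:6]/[CH:2]=[CH:9]/c1cc(F)cc(F)c1`

You have two bonds to look for, C9-O4 on the product side and C6-N1 on the reactant side, in this reaction: `C[N+:1](C)([O-:4])[CH2:6]/[CH:2]=[CH:9]/c1cc(F)cc(F)c1>>C[N:1](C)[O:4][C@H:9](c1cc(F)cc(F)c1)[CH:2]=[CH2:6]`. As drawn, from left to right, this step is a [2,3]-Meisenheimer rearrangement of an allylic amine oxide.

What do you have on the left? The molecule is neutral overall but carries two formal charges: N1 is positive and O4, bonded to it, is negative. N1 also bears two methyl groups and C6. Read on along the chain: C6 is a methylene carbon bonded to C2, and C2 is joined by a double bond to C9, drawn trans. C2 and C9 each carry one hydrogen. C9 also carries the aryl group, a phenyl ring with two fluorine atoms, each meta to the ring carbon attached to C9.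

And on the right? This molecule has no formal charges. N1 bears the two methyl groups and O4, and O4 is bonded to C9. The far end of the carbon chain is now a vinyl group, with C6 as its methylene end.

What has changed between the two drawings? C9-O4 is the new bond, and it gives the oxygen a carbon partner. C6-N1 is lost, and C6 is left with C2 as its one heavy neighbour. C2-C6 rises to a double bond. C9-C2 drops to a single bond.

What sits at C9 on the product side? You count four different substituents there: O4, C2, the aryl group and one hydrogen. That makes C9 a stereocentre, and the product is drawn with one definite configuration at it.

All energies are electronic energies in the gas phase; by reaction energy is meant the difference between the reactant and the product, each at its lowest located minimum; the geometries come from B3LYP-D3(BJ)/def2-SVP and stay the same at both levels. From B3LYP-D3(BJ)/def2-SVP to B3LYP-D3(BJ)/def2-TZVP this step's reaction energy goes from -12.7 kcal/mol to -8.7 kcal/mol: the reaction energy shifts by +4.0 kcal/mol. Over 33 counted steps of this class, the shift has its median at +3.7 kcal/mol; +2.6 kcal/mol to +4.3 kcal/mol holds eight of ten; among those counted, this step lies inside that span. With a further step of this class in hand, the class's rule gives its reaction energy at B3LYP-D3(BJ)/def2-TZVP as the one at B3LYP-D3(BJ)/def2-SVP plus 3.7 kcal/mol, usually to within 1.1 kcal/mol, that span's farthest reach from its median; the margin tells how well the one level can stand in for the other in this class, not how accurate either is. Applied to this step, the rule turns -12.7 kcal/mol into -9.0 kcal/mol (plus 3.7 kcal/mol); the value computed at B3LYP-D3(BJ)/def2-TZVP is -8.7 kcal/mol; 0.3 kcal/mol apart, inside the margin.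

How often such an estimate holds was counted on some computed cases of the class; for further cases it may hold less often.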